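On the left of `C[Si](C)(C)[CH:8]=[N+:4]=[N-:9].C/[CH:7]=[CH:3]\C=O>>C[Si](C)(C)[C@@H:8]1[N:4]=[N:9][C@@H:7](C)[C@H:3]1C=O`, C8 carries a trimethylsilyl group and one hydrogen and is bonded to N4, which in turn is bonded to the end nitrogen N9. As drawn, N4 bears the positive formal charge and N9 the negative one. In the other molecule, C3 carries the aldehyde group and C7 a methyl group, with a double bond C3-C7 between them.

On the right, C8-C3 and N9-C7 are new bonds, and a ring of five atoms closes: C8, N4, N9, C7 and C3. C8-N4 drops to a single bond, and C3-C7 drops to a single bond. The aldehyde group and the methyl group now stand on neighbouring ring atoms, next to the silicon-bearing C8 in the one case and next to N9 in the other.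

As drawn, from left to right, this step is a 1,3-dipolar cycloaddition of a diazo compound to an alkene.

The saddle point and the minima on both sides were optimised at B3LYP-D3(BJ)/def2-SVP, and every other level here is a single point on those geometries. At the saddle point the reacting atoms form a ring of five atoms, and the carbonyl group on C3 is s-trans. How high is the barrier at the geometry's own level? What do the single points give on the same structures, and how far does each differ from that starting figure?

Here, what follows is electronic energy at B3LYP-D3(BJ)/def2-SVP in the gas phase, with each barrier counted from the separated molecules, wherever nothing else is named. The step has a 9.9 kcal/mol barrier at B3LYP-D3(BJ)/def2-SVP in the gas phase, in electronic energy, above the separated molecules. The two single points that share a basis set come next. One of them returns an 18.3 kcal/mol barrier at B3LYP/6-31G(d)//B3LYP-D3(BJ)/def2-SVP in the gas phase, in electronic energy, above the separated molecules. The other returns an 8.2 kcal/mol barrier at B3LYP-D3(BJ)/6-31G(d)//B3LYP-D3(BJ)/def2-SVP in the gas phase, in electronic energy, above the separated molecules. The remaining single point, with another functional and another basis set, returns a 13.5 kcal/mol barrier at ωB97X-D/6-311+G(d,p)//B3LYP-D3(BJ)/def2-SVP in the gas phase, in electronic energy, above the separated molecules.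

What separates the two ends of the step? The geometry's own level assigns a -24.9 kcal/mol reaction energy at B3LYP-D3(BJ)/def2-SVP in the gas phase, in electronic energy, between the separate, relaxed molecules of the two sides. Taken in the same order, the single points begin with a -19.0 kcal/mol reaction energy at B3LYP/6-31G(d)//B3LYP-D3(BJ)/def2-SVP in the gas phase, in electronic energy, between the separate, relaxed molecules of the two sides. The second gives a -27.9 kcal/mol reaction energy at B3LYP-D3(BJ)/6-31G(d)//B3LYP-D3(BJ)/def2-SVP in the gas phase, in electronic energy, between the separate, relaxed molecules of the two sides. The third gives a -32.2 kcal/mol reaction energy at ωB97X-D/6-311+G(d,p)//B3LYP-D3(BJ)/def2-SVP in the gas phase, in electronic energy, between the separate, relaxed molecules of the two sides.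

How far does each barrier stand from the starting figure? From B3LYP-D3(BJ)/def2-SVP to B3LYP/6-31G(d)//B3LYP-D3(BJ)/def2-SVP the barrier, counted from the separated molecules, rises by 8.4 kcal/mol; both barriers are in electronic energy in the gas phase. For the second single point, from B3LYP-D3(BJ)/def2-SVP to B3LYP-D3(BJ)/6-31G(d)//B3LYP-D3(BJ)/def2-SVP the barrier, counted from the separated molecules, falls by 1.7 kcal/mol; both barriers are in electronic energy in the gas phase. For the third, from B3LYP-D3(BJ)/def2-SVP to ωB97X-D/6-311+G(d,p)//B3LYP-D3(BJ)/def2-SVP the barrier, counted from the separated molecules, rises by 3.6 kcal/mol; both barriers are in electronic energy in the gas phase.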